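The ring of atoms in which the bonds change has to be read off the reaction itself: `CC(=O)[CH:6]=[N+:5]=[N-:1].Fc1ccc(C[C:8]#[CH:3])cc1>>CC(=O)[C@H:6]1[N:5]=[N:1][CH:3]=[C:8]1Cc1ccc(F)cc1`. At the saddle point the reacting atoms C6, N5, N1, C3 and C8 form a ring of five atoms. As drawn, from left to right, this step is a 1,3-dipolar cycloaddition of a diazo compound to an alkyne.

What do the structures settle by themselves? C6 carries a hydrogen and the carbonyl group, and N5 stands between C6 and the terminal N1. C3 is the alkyne carbon with the hydrogen, and C8 carries the methylene group joined to the fluorinated benzene ring. Two bonds form: C6-C8 and N1-C3. C6-N5 drops to a single bond, and C8-C3 is drawn triple on the left and double on the right. The saddle point is s-trans: the oxygen of the non-reacting carbonyl group on C6 lies on the side of its bond to C6 away from the double bond C6-N5.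

The structures give no energy, and a barrier belongs to a level. The saddle point and the minima on both sides were optimised at B3LYP-D3(BJ)/def2-SVP; every other level here is a single point on those geometries. So what has to be known? How high is the barrier at each level, and how far does each number stand from that of the geometry's own level?

For the energies, energies are given in electronic energy at B3LYP-D3(BJ)/def2-SVP in the gas phase and a barrier is counted from the separated molecules, unless something else is named. The geometry's own level gives an 11.0 kcal/mol barrier at B3LYP-D3(BJ)/def2-SVP in the gas phase, in electronic energy, above the separated molecules. The next level gives a 13.4 kcal/mol barrier at M06-2X/6-31G(d)//B3LYP-D3(BJ)/def2-SVP in the gas phase, in electronic energy, above the separated molecules. The last level gives a 16.4 kcal/mol barrier at ωB97M-V/def2-TZVP//B3LYP-D3(BJ)/def2-SVP in the gas phase, in electronic energy, above the separated molecules.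

And what separates the two ends of the step? The geometry's own level gives a -50.6 kcal/mol reaction energy at B3LYP-D3(BJ)/def2-SVP in the gas phase, in electronic energy, between the separate, relaxed molecules of the two sides. The next level gives a -55.1 kcal/mol reaction energy at M06-2X/6-31G(d)//B3LYP-D3(BJ)/def2-SVP in the gas phase, in electronic energy, between the separate, relaxed molecules of the two sides. The last level gives a -51.5 kcal/mol reaction energy at ωB97M-V/def2-TZVP//B3LYP-D3(BJ)/def2-SVP in the gas phase, in electronic energy, between the separate, relaxed molecules of the two sides.

One question remains: what is the exact shift of the barrier at each level? Set against B3LYP-D3(BJ)/def2-SVP, M06-2X/6-31G(d)//B3LYP-D3(BJ)/def2-SVP raises the barrier, counted from the separated molecules, by 2.4 kcal/mol; both barriers are in electronic energy in the gas phase. And at the last level? Set against B3LYP-D3(BJ)/def2-SVP, ωB97M-V/def2-TZVP//B3LYP-D3(BJ)/def2-SVP raises the barrier, counted from the separated molecules, by 5.4 kcal/mol; both barriers are in electronic energy in the gas phase.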